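Bonds to make and break, read from the drawn reaction `CCC[C:10]1=[C:8](C)[CH2:1][CH:2]=[CH:3][CH2:9]1>>CCC[c:10]1[c:8](C)[cH:1][cH:2][cH:3][cH:9]1.[H][H]`: H1-H9 forms, and H1-C1 and C9-H9 break. The step drawn here, read from left to right, is a loss of dihydrogen from a cyclohexa-1,4-diene to an arene.

The reactant is a six-membered carbon ring, and going round it the atoms run C10, C8, C1, C2, C3, C9 and back to C10. Two double bonds are drawn in it, C8-C10 and C3-C2. The other four ring bonds, C1-C8, C1-C2, C9-C3 and C10-C9, are drawn single. C1 and C9 are the two ring methylene carbons, three bonds apart whichever way round you go. Each bears two hydrogens, one of them named here after its carbon: H1 on C1, H9 on C9. Only the named pair leaves, and the two hydrogens of the new H1-H9 bond start out on separate ring carbons. C8 bears a methyl group and C10 a propyl group, and neither of these two carbons carries a hydrogen. C2 and C3 bear one hydrogen each. C1 has C8 and C2 as its ring neighbours, and C9 has C10 and C3, so each carbon giving up a hydrogen is bonded to one carbon of each double bond.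

C1-C8, C1-C2, C9-C3 and C10-C9 gain double-bond character. The product `CCC[c:10]1[cH:9][cH:3][cH:2][cH:1][c:8]1C` has a new benzene ring, with one hydrogen each on C1, C2, C3 and C9, the methyl group on C8 and the propyl group on C10. The second product is dihydrogen, `[H][H]`.

The geometries come from B3LYP-D3(BJ)/def2-SVP; the barriers, electronic energies in the gas phase, count from the reactant at its lowest located minimum. This step's barrier reads 45.3 kcal/mol at B3LYP-D3(BJ)/def2-SVP and 49.0 kcal/mol at ωB97M-V/def2-TZVP, a move by +3.7 kcal/mol. Among the 83 steps of its class computed alike the median move is +3.6 kcal/mol; between +3.2 kcal/mol and +4.0 kcal/mol lie eight of ten: this step lies inside that span. In eight of ten or more of these steps the class's median, added to the barrier at B3LYP-D3(BJ)/def2-SVP, gave the barrier at ωB97M-V/def2-TZVP to within 0.4 kcal/mol: on a next step of the class computed alike allow for that much. On this step itself 45.3 kcal/mol with the median added gives 48.9 kcal/mol, 0.1 kcal/mol from the 49.0 kcal/mol at ωB97M-V/def2-TZVP: within that allowance; with nothing added the two barriers lie 3.7 kcal/mol apart; this step is one of the 83 steps counted.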